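In `[CH2:5]=[N+:3]=[N-:1].C/[CH:6]=[N:4]/c1ccc(F)cc1>>C[C@@H:6]1[CH2:5][N:3]=[N:1][N:4]1c1ccc(F)cc1`, two bonds have to be made, C5-C6 and N1-N4, and none has to be broken. As drawn, from left to right, this step is a 1,3-dipolar cycloaddition of a diazo compound to an imine. The diazo compound `[CH2:5]=[N+:3]=[N-:1]` is the parent member, diazomethane: a chain of three heavy atoms with C5 as its methylene end, N3 at the centre and N1 at the terminus. As drawn, N3 carries a formal positive charge and N1 a formal negative charge, while C5 bears two hydrogens besides its bond to N3. The imine `C/[CH:6]=[N:4]/c1ccc(F)cc1` is the second molecule. Its C6-N4 double bond joins a carbon that carries a methyl group and one hydrogen to a nitrogen that carries a fluorophenyl ring. The fluorine of that ring stands para to the ring carbon bonded to N4, and the methyl group and the ring are drawn trans across C6-N4. The two ends of the diazo chain meet the two ends of the imine double bond: C5 bonds to C6, carbon to carbon, and N1 bonds to N4, nitrogen to nitrogen. C5-N3 drops to a single bond. C6-N4 drops to a single bond. N3-N1 is drawn double in the diazo compound and in the product. The bonds to the methyl group, to the hydrogens and to the fluorophenyl ring stand outside the list of bonds that change. At the saddle point, C5, N3, N1, N4 and C6 form a ring of five atoms. The product `C[C@@H:6]1[CH2:5][N:3]=[N:1][N:4]1c1ccc(F)cc1` contains a new ring of five atoms, a carbon pair and a nitrogen trio, and its formal charges are gone. In it, C6 is a stereocentre bearing the methyl group and one hydrogen, C5 is a ring methylene, and N4 bears the fluorophenyl ring and three single bonds. Counted from the separated molecules; in this class two molecules meet at the saddle point; all at B3LYP-D3(BJ)/def2-SVP, geometries and harmonic frequencies too, as ideal gases at 298.15 K and 1 atm each. Added here are the changes in zero-point energy and thermal enthalpy and the entropy term, which is minus the temperature times the change in entropy. This reaction's barrier: 13.9 kcal/mol in electronic energy, 27.6 kcal/mol in free energy; the correction is +13.7 kcal/mol. Two molecules become one unit at the saddle point, so free motion turns into vibration: the entropy term alone comes to +12.6 kcal/mol. Over 54 counted reactions of the class: a median of +14.7 kcal/mol, +13.8 kcal/mol to +15.8 kcal/mol for four in five; here it lies under that range. Adding 14.7 kcal/mol to the electronic barrier of each of these reactions gave the one in free energy to within 1.1 kcal/mol in at least four cases in five: the margin to keep. For this reaction the sum is 28.6 kcal/mol, the computed barrier 27.6 kcal/mol: a gap of 1.0 kcal/mol, inside the margin; the margin is the longer of that range's two sides from the median, so a reaction beyond the end nearer the median can still lie inside it.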